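`C[C:9]1=[C:3](O)[C:6](=O)[C:1](C)(C)C1`

Start with a ring of four atoms at the saddle point, C1, C6, C3 and C9, in the step `C[C:9]1=[C:3](O)[C:6](=O)[C:1](C)(C)C1>>C[C:9]1([C:3](O)=[C:6]=O)C[C:1]1(C)C`.

The reactant has a five-membered carbon ring: C9, C3, C6, C1 and one methylene carbon. C9 carries a methyl group and is double-bonded to C3, which carries a hydroxyl group. C6 carries the carbonyl oxygen, and C1 carries two methyl groups. In the product C1-C9 is a new bond and C1-C6 breaks. That closes a three-membered ring of C1, C9 and the methylene carbon, and C6 leaves the ring. C3-C9 drops to a single bond and C6-C3 rises to a double bond, so the side chain on C9 ends as C3, with its hydroxyl group, double-bonded to C6, which is double-bonded to its oxygen.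

The saddle point and the minima on both sides were optimised at B3LYP-D3(BJ)/def2-SVP, and every other level here is a single point on those geometries. How high is the barrier to this rearrangement? What do the other levels make of it? And how far apart do the two ends of the path lie?

Unless something else is named, an energy here is an electronic energy at B3LYP-D3(BJ)/def2-SVP in the gas phase, and a barrier is counted from the minimum at the reactant end of the path. For this rearrangement the calculation finds a barrier in electronic energy above the minimum at the reactant end of the path at B3LYP-D3(BJ)/def2-SVP in the gas phase that comes to 89.7 kcal/mol. Two single points remain: one keeps the basis set and leaves out the dispersion term, the other changes both functional and basis set. The first brings a barrier in electronic energy above the minimum at the reactant end of the path at B3LYP/def2-SVP//B3LYP-D3(BJ)/def2-SVP in the gas phase that comes to 90.3 kcal/mol. The second brings a barrier in electronic energy above the minimum at the reactant end of the path at ωB97M-V/def2-TZVP//B3LYP-D3(BJ)/def2-SVP in the gas phase that comes to 94.1 kcal/mol.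

Now the two ends of the path. For this change of ring the calculation has a reaction energy of 54.1 kcal/mol in electronic energy between the minima at the two ends of the path at B3LYP-D3(BJ)/def2-SVP in the gas phase. The first single point comes out with a reaction energy of 54.1 kcal/mol in electronic energy between the minima at the two ends of the path at B3LYP/def2-SVP//B3LYP-D3(BJ)/def2-SVP in the gas phase. The second comes out with a reaction energy of 52.6 kcal/mol in electronic energy between the minima at the two ends of the path at ωB97M-V/def2-TZVP//B3LYP-D3(BJ)/def2-SVP in the gas phase.

Now each single point against the level of the optimisation, in the same order. At B3LYP-D3(BJ)/def2-SVP, in electronic energy, the D3(BJ) dispersion term moves the barrier, counted from the minimum at the reactant end of the path, by 0.5 kcal/mol, which counts as about the same. Set against B3LYP-D3(BJ)/def2-SVP, ωB97M-V/def2-TZVP//B3LYP-D3(BJ)/def2-SVP raises the barrier, counted from the minimum at the reactant end of the path, by 4.4 kcal/mol, both in electronic energy in the gas phase.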